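Looking at `Fc1c(ccc(c1)N(C)c1n[c:9](nc2ncccc12)[Cl:6])OC.C[S-:5]>>c1(F)c(ccc(N(c2c3c(n[c:9]([S:5]C)n2)nccc3)C)c1)OC.[Cl-:6]`, the forecaster reasoned that negative charge entering the ring at C9 would be taken up well on both neighbouring nitrogens. What happens here is an attack by an anion on a halogen-bearing aromatic carbon. The forecaster thought that the fused pyridine ring should add further electron withdrawal. The forecaster reasoned that the tertiary amino group on the far carbon of the pyrimidine ring would work against this by donating electron density, and that this donation would raise the barrier somewhat. The forecaster assumed that a likely twist of this group, along with its aryl substituent, would weaken the donation. The forecaster judged the sulfur anion to be soft and fairly stabilised, and it judged the anion to be only a moderate nucleophile. Chloride was thought to be a good leaving group, and the forecaster expected a clearly exergonic step. From all this the forecaster inferred a single estimate for the barrier.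

For the transition state, the forecaster pictured a structure marked chiefly by the addition of sulfur. The forecaster expected a fairly early to central structure, since the step should be exergonic and chloride should depart easily. The forecaster expected C9-S5 to remain noticeably longer than the finished aryl sulfide bond. The forecaster reasoned that C9-Cl6 should be stretched beyond its normal aryl value, and that chloride loss should have begun in concert with the attack.

The source of the coordinates and energies is OrbMol v2, which is a neural network potential. For what comes next, the scale is gas-phase free energy (1 atm, 298 K, Grimme's treatment of low modes), from the partners' complex, except where stated. The calculation gives a 13.9 kcal/mol barrier for this step, and the blind forecast of 11.0 kcal/mol for the barrier turned out 2.9 kcal/mol too low. Next comes a -28.3 kcal/mol reaction energy from start to end of the path, where the products stay together as one complex. The path was traced from a single starting conformer.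

GFN2-xTB gave charges and Wiberg bond orders. The transition state now comes under inspection through its two changing bonds, C9-S5 and C9-Cl6. The computed structure has C9-S5 at 2.64 Å at the saddle point, and the forecast of 2.20 Å for C9-S5 proved 0.44 Å too short. That bond carries a bond order of 0.26 for C9-S5. The product has C9-S5 at 1.76 Å at the path's end. For the bond to chlorine, the saddle point carries a bond order of 0.94 for C9-Cl6 at the saddle point. The reactant has a C9-Cl6 separation of 1.75 Å at the path's start, and the saddle point has a C9-Cl6 separation of 1.75 Å in the transition structure. The guess of 1.97 Å for C9-Cl6 was 0.22 Å too long. The potential imitates ωB97M-V with def2-TZVPD. To match DFT on like steps, the energy of the saddle point was lowered by three tenths of a kcal/mol.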